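B: What has to happen to the atoms in this reaction, and what does it cost?

A: Begin with the bonds that have to change, and read them off the drawing: `O=[C:8]=[CH:4]/[CH:9]=[C:6](/c1ccc(F)cc1)[CH:1]=[CH2:3]>>O=[C:8]1[CH2:3][CH:1]=[C:6](c2ccc(F)cc2)[CH:9]=[CH:4]1`. One bond is new: C8-C3 forms, joining the carbonyl carbon C8 to the methylene end C3. No bond breaks outright. C4-C9 rises to a double bond, and so does C6-C1, while C8-C4, C9-C6 and C1-C3 each drop to a single bond. The step drawn here, read from left to right, is a six-electron ring closure of a dienylketene to a cyclohexa-2,4-dienone. The ring of the product runs C8, C4, C9, C6, C1, C3. The fluorophenyl group sits on C6, and the oxygen stays on C8.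

Now the open questions, taken one at a time. Charges are IAO charges and bond orders are Wiberg bond orders in the IAO basis, at B3LYP-D3(BJ)/def2-SVP. How far apart are C8 and C3 when the path crosses its saddle point? The optimised structure shows C8-C3 measuring 2.20 Å at the transition state, against C8-C3 measuring 1.53 Å at the product end of the path. How far has the new bond come by then? The calculation finds C8-C3 with a bond order of 0.28 at the transition state. C8-C3 has covered 28% of the way to its product bond order. And the rest of the chain? Of the two bonds bound for double-bond character, the structure shows C4-C9 with a bond order of 1.30 and C6-C1 with a bond order of 1.22. Of the three that end single, it shows C8-C4 with a bond order of 1.44, C9-C6 with a bond order of 1.49 and C1-C3 with a bond order of 1.61.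

Does either end of the new bond give up charge on the way there? The chain carries C8 with a charge of 0.44 e at the reactant end of the path and C3 with a charge of -0.29 e. Next come C8 with a charge of 0.40 e at the transition state and C3 with a charge of -0.33 e.

Where does this point lie between the two ends? The transition state is early, and the path runs in one stage.

How high is the climb, then? Barriers are counted from the minimum at the reactant end of the path; unless something else is named they are given in enthalpy, in the gas phase, at ωB97M-V/def2-TZVP//B3LYP-D3(BJ)/def2-SVP. The calculation gives a barrier of 9.9 kcal/mol in enthalpy above the minimum at the reactant end of the path at ωB97M-V/def2-TZVP//B3LYP-D3(BJ)/def2-SVP in the gas phase.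

And where does the step end? It comes out at a reaction energy of -27.8 kcal/mol in enthalpy between the minima at the two ends of the path at ωB97M-V/def2-TZVP//B3LYP-D3(BJ)/def2-SVP in the gas phase.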